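On seeing the structures, the forecaster thought of a migration of nitrogen along a chain of three carbons. The drawn reaction is `[H]/[N:8]=[C:9](/[C:7](C)=[CH:1]\C)[NH2:2]>>C[CH:1]([C:7](C)=[C:9]=[NH:8])[NH2:2]`. The amino nitrogen N2 sits on C9 in the reactant and on C1 in the product. The bond C9-N2 breaks and the bond N2-C1 forms, and C7 links the two carbons, so the reacting atoms close a ring of four.

What would have to be known to guess a barrier from this alone? The forecaster reasoned that a shift of this kind is electronically disfavoured when it happens in one act. It thought that only polarisation could soften this, with positive character on C9 and negative character on the departing amino group. The forecaster judged the product to be the poorer structure of the two, and it reasoned that the energy would have to be paid on the way. From both grounds the forecaster expected a high barrier.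

What would the saddle point look like? The forecaster argued that a transition state of such a step should resemble the product, so it expected a late one. The breaking bond was expected to be well stretched, and the forming bond was expected to be somewhat shorter than the breaking one.

Now each question gets its number, geometry to begin with. How close has nitrogen come to its new carbon? The optimised saddle point has an N2-C1 distance of 1.87 Å at the transition state, to be set beside an N2-C1 distance of 1.46 Å at the product end of the path. The blind forecast of 1.95 Å for N2-C1 at the transition state is 0.08 Å longer than the calculated value and counts as a hit.

How much has the old bond given way? It starts from a C9-N2 distance of 1.39 Å at the reactant end of the path, and the saddle point shows a C9-N2 distance of 1.53 Å at the transition state. On this length, the forecast of 2.15 Å for C9-N2 is 0.62 Å longer than the calculated value. The guess that the forming bond would be shorter than the breaking one does not hold.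

Lengths alone do not say how much bonding has changed, and for that a measure is needed: charges are IAO charges and bond orders are Wiberg bond orders in the IAO basis. By this measure, N2-C1 has made 55% of its change in bond order at the transition state, and C9-N2 has made 25% of its change in bond order. As for the two of them, on average the two forming and breaking bonds stand at 40% of their change in bond order. Where on the path does the saddle point then stand? The blind forecast that the transition state would be late does not hold: this is a central transition state.

What remains is the height, and a height needs a convention: energies are given in electronic energy at B3LYP-D3(BJ)/def2-SVP in the gas phase, unless something else is named, and a barrier is counted from the minimum at the reactant end of the path. The two ends of the path are separated by a reaction energy of 21.5 kcal/mol in electronic energy between the minima at the two ends of the path at B3LYP-D3(BJ)/def2-SVP in the gas phase. For the climb itself the calculation finds a barrier in electronic energy above the minimum at the reactant end of the path at B3LYP-D3(BJ)/def2-SVP in the gas phase that comes to 66.6 kcal/mol. Against that figure, the blind forecast of 52.0 kcal/mol for the barrier in electronic energy above the minimum at the reactant end of the path at B3LYP-D3(BJ)/def2-SVP in the gas phase lies 14.6 kcal/mol under the calculated value.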